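Let us put on the board what the forecaster could see and what it could not. It had the structures, the list of bonds that change, the level, the medium and the question, and it had no number from the calculation. Here is the step as it had it: `CO[C:6]([CH:5]=[CH2:3])=[CH2:7].CN(C)C(=O)[C:4]#[CH:2]>>CO[C:6]1=[CH:5][CH2:3][CH:2]=[C:4](C(=O)N(C)C)[CH2:7]1`. As drawn, from left to right, this step is a Diels-Alder reaction with an alkyne as the dienophile. Turning an acyl group about its bond to the alkyne carbon can give more than one saddle point, and only one of them is given here, so its barrier is not shown to be the lowest; a check of eight reactions of amide, aldehyde, trifluoromethyl ketone and diester alkynes (b3lyp-d3bj with def2-svp, up to five starts each) found two to four, the two lowest about the same in height on six, close on two. To fix the names, partner A is `[CH2:3]=[CH:5][C:6](=[CH2:7])OC`, which bears C3, C5, C6 and C7, and partner B is `[CH:2]#[C:4]C(=O)N(C)C`, which bears C2 and C4.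

We read the drawing before anything else. C6 carries the methoxy group, C4 carries the dimethylamide group, and C2 carries a hydrogen. C3 and C7 are the two methylene ends of partner A. C3-C2 forms, C7-C4 forms, and a six-membered ring closes. Comparing the two sides, C5-C6 rises to a double bond, C3-C5 drops to a single bond and C6-C7 drops to a single bond. C2-C4 is a triple bond in partner B and a double bond in the product.

What should such a pairing cost? The forecaster reasoned that the methoxy group on C6 would push electron density mostly toward C7. It reasoned that the dimethylamide group on C4 would pull density out of the alkyne and would leave C2 the most electron-poor site. The forecaster concluded that joining C7 to C4 and C3 to C2 would keep the strongest donor end away from the strongest acceptor end. That mismatch should raise the barrier relative to the other orientation. The forecaster judged that both partners would remain activated, and it judged that the amide would be a moderate acceptor. From that balance the forecaster guessed one figure for the barrier.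

Then the geometry of the saddle point. The forecaster expected C3-C2 to be the shorter forming bond, since C2 should be the natural site of attack and C3 should be an open terminal methylene. C7-C4 should be the longer one, since the amide on C4 should hamper it. Forming bonds to an alkyne should also be somewhat less compressed than those to an alkene, and the forecaster guessed its two lengths with that in mind. The forecaster reasoned that trading pi bonds for sigma bonds would make the step strongly exothermic. So it expected the transition state to be early.

Now the calculation. Along the path the bonds change in one stage, and the saddle point has a single imaginary frequency of 480i cm-1. There the reacting atoms form a ring of six atoms. The optimised structure has a C3-C2 distance of 2.17 Å at the transition state. The forecast of 2.15 Å for C3-C2 is 0.02 Å shorter than the calculated value and counts as a hit. Turning to the partner bond, we read a C7-C4 distance of 2.36 Å. The forecast of 2.38 Å for C7-C4 is 0.02 Å longer than the calculated value and counts as a hit. For comparison, the path ends with a C3-C2 distance of 1.50 Å at the product end of the path and a C7-C4 distance of 1.51 Å.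

How far have the bonds come at the saddle point? The charges are IAO charges and the bond orders are of Wiberg's kind, in the IAO basis, at B3LYP-D3(BJ)/def2-SVP. The forming bonds carry a bond order of 0.36 for C3-C2 at the transition state and a bond order of 0.25 for C7-C4. Along the carbon chain of partner A we find a bond order of 1.26 for C5-C6, a bond order of 1.55 for C3-C5 and a bond order of 1.49 for C6-C7. Between the alkyne carbons stands a bond order of 2.46 for C2-C4. C3-C2 stands at 34% of its change in bond order, and C7-C4 stands at 25% of its change in bond order. On average the two forming bonds stand at 30% of their change in bond order, with a synchronicity of 0.85 at the transition state. The blind forecast that the transition state would be early holds: the transition state is early.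

Now we can ask for energies. Unless the sentence names something else, read every energy as electronic energy at ωB97X-D/def2-TZVP on geometries from B3LYP-D3(BJ)/def2-SVP in the gas phase and every barrier as measured from the separated molecules. Across the whole step the calculation gives a reaction energy of -65.7 kcal/mol at ωB97X-D/def2-TZVP//B3LYP-D3(BJ)/def2-SVP in the gas phase, in electronic energy, between the separate, relaxed molecules of the two sides. Among the frontier orbitals, the gap from the HOMO of partner A to the LUMO of partner B at B3LYP-D3(BJ)/def2-SVP, 5.1 eV, is smaller than the gap from the HOMO of partner B to the LUMO of partner A at B3LYP-D3(BJ)/def2-SVP, 6.1 eV. Between the two molecules, partner A has given up 0.11 e of charge at the transition state, and partner B has taken up 0.11 e of charge at the transition state.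

What does the climb cost once we split it into distortion and interaction? The 17.0 kcal/mol of electronic energy to distort partner A, the 11.6 kcal/mol of electronic energy to distort partner B and the electronic interaction energy of -14.6 kcal/mol between them add up to the barrier of 14.0 kcal/mol in electronic energy above the separated molecules at B3LYP-D3(BJ)/def2-SVP in the gas phase. And how high is the climb at each level we have? On the geometries optimised at B3LYP-D3(BJ)/def2-SVP, the saddle point's and those of the minima on both sides, the barrier in electronic energy above the separated molecules in the gas phase comes to 14.0 kcal/mol at B3LYP-D3(BJ)/def2-SVP, 22.4 kcal/mol at B3LYP/6-31G(d), 12.4 kcal/mol at PBE0-D3(BJ)/def2-SVP, 14.9 kcal/mol at PBE0-D3(BJ)/def2-TZVP and 21.8 kcal/mol at ωB97X-D/def2-TZVP. The blind forecast of 21.0 kcal/mol for the barrier in electronic energy above the separated molecules at ωB97X-D/def2-TZVP//B3LYP-D3(BJ)/def2-SVP in the gas phase lies 0.8 kcal/mol under the calculated value and counts as a hit.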